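Notes to self on the triazane carbamic acid step. What the forecaster could see: the drawn structures, the list of bonds that change, the level and the medium. What it did not see: any number from the calculation.

The structures as drawn. The reactant is `O=[C:3](O)[NH:2][NH:8][NH2:9]`, a chain of three nitrogens with the carboxyl carbon C3 on N2. The products are `O=[C:3](O)[NH2:9]` and `[H]/[N:2]=[N:8]\[H]`. Between the two pictures C3-N9 forms, N2-C3 breaks and N8-N9 breaks. N8-N2 is drawn single in the reactant and rises to a double bond in the product. The four reacting atoms C3, N2, N8 and N9 make a ring of four at the transition state.

Now the forecast. The forecaster pictured the lone pair on N9 attacking C3 while the two breaking bonds give way. It reasoned that the nitrogen lone pairs would assist the shift and would keep the barrier down. The forecaster held that a four-membered cyclic arrangement with two bonds breaking and one forming would still be costly. From these two considerations it guessed its barrier. On position, the forecaster thought that energy release would pull the transition state toward the reactant side. It also argued that N8-N9 would need a good stretch before N9 could bind C3, so that the transition state should be central. The forming C3-N9 contact was expected to be still long. N8-N9 was expected to be stretched beyond a normal single bond but to remain unsevered.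

Now the calculation, geometry to begin with. The saddle point shows 1.67 Å for C3-N9 and 1.75 Å for N2-C3 and 1.83 Å for N8-N9 at the transition state. For the two bonds at C3, N2-C3 at the transition state, 1.75 Å, is longer than C3-N9, 1.67 Å.

Next the bond orders, with the convention noted once: by bond order is meant the Wiberg bond order in the IAO basis, by charge the IAO charge, at B3LYP-D3(BJ)/def2-SVP on the data set's geometries. The calculation gives a bond order of 0.67 for C3-N9 at the transition state, a bond order of 0.56 for N2-C3 and a bond order of 0.61 for N8-N9. For the bond that stays, it gives a bond order of 1.34 for N8-N2. On how far each has come: C3-N9 stands at 58% of its change in bond order, and N2-C3 stands at 49% of its change in bond order. For the third bond, N8-N9 stands at 40% of its change in bond order. As an overall figure, on average the three forming and breaking bonds stand at 49% of their change in bond order.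

Now the energies, and the convention for them: barriers are counted from the reactant as the data set optimised it on its own; unless something else is named they are given in electronic energy, in the gas phase, at B3LYP-D3/TZVP. The energies are the RGD1 data set's own, at B3LYP-D3/TZVP; the set assigned the saddle point to this reaction with a trained classifier and reports no path followed from it at a DFT level; bond orders and charges are ours, at B3LYP-D3(BJ)/def2-SVP on the data set's geometries. The calculation gives a 65.1 kcal/mol barrier in electronic energy at B3LYP-D3/TZVP in the gas phase (above the reactant as the data set optimised it on its own). For the balance of the two sides it gives a reaction energy of 9.6 kcal/mol in electronic energy at B3LYP-D3/TZVP in the gas phase (between the molecules of the two sides, each as the data set optimised it on its own). For the back reaction it gives a reverse barrier of 55.5 kcal/mol in electronic energy at B3LYP-D3/TZVP in the gas phase (above the separate products, each as the data set optimised it on its own).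

The verdicts, guess by guess. On the position of the saddle point: the blind forecast that the transition state would be central holds: this is a central transition state. On the forming bond: the blind forecast of 1.95 Å for C3-N9 at the transition state came out 0.28 Å too long. On the nitrogen-nitrogen bond that breaks: the forecast of 1.80 Å for N8-N9 came out 0.03 Å too short, which counts as a hit. On the height: the blind forecast of 32.0 kcal/mol for the barrier in electronic energy at B3LYP-D3/TZVP in the gas phase (above the reactant as the data set optimised it on its own) came out 33.1 kcal/mol too low.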